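Which groups sit on the reacting atoms in `CO/[CH:1]=[CH:8]/COC/[CH:9]=[C:3](\C(F)(F)F)[CH:4]=[CH2:7]>>CO[C@@H:1]1[CH2:7][CH:4]=[C:3](C(F)(F)F)[C@H:9]2COC[C@H:8]21`? C1 carries a methoxy group and one hydrogen, and a double bond joins it to C8. C8 carries one hydrogen and a methylene group. That methylene group is bonded to an ether oxygen, and the oxygen to a second methylene group, which sits on C9. C9 carries one hydrogen, and a double bond joins it to C3. C3 bears the trifluoromethyl group and a single bond to C4. C4 carries one hydrogen, and a double bond joins it to C7, a methylene end with two hydrogens.

What is the reactant as a whole? The reactant `[CH2:7]=[CH:4]/[C:3](=[CH:9]/COC/[CH:8]=[CH:1]/OC)C(F)(F)F` is one open-chain molecule with three carbon-carbon double bonds and no ring. C9, C3, C4 and C7 make up the diene, four carbons in a row. C1 and C8 make up the two-carbon partner. The tether of methylene, oxygen and methylene links these two units within the one molecule.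

As drawn, from left to right, this step is an intramolecular Diels-Alder reaction.

Which bonds change? Two bonds form, C7-C1 and C9-C8. The first joins the methylene end of the diene to the carbon with the methoxy group. The second joins the two carbons that carry the tether. No atom leaves and no bond breaks. C1-C8 drops to a single bond. C7-C4 drops to a single bond. C3-C9 drops to a single bond. C4-C3 rises to a double bond.

What does the product look like? The product `CO[C@@H:1]1[CH2:7][CH:4]=[C:3](C(F)(F)F)[C@H:9]2COC[C@H:8]21` has two rings that share one bond: a six-membered carbon ring and a five-membered ring that holds the ether oxygen. The carbon ring runs through C1, C7, C4, C3, C9 and C8 and closes back on C1, and its one double bond is C4-C3. The shared bond is C9-C8.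

Where do the groups end up? The methoxy group stands on C1, whose ring neighbours are C7 and C8. C7 is now a methylene group of the ring, and C4 still carries its one hydrogen. The trifluoromethyl group stands on C3, at the ring double bond and next to C9. C1, C9 and C8 are stereocentres in the product as drawn.

How far a bond has come means the share that it has made of its change in Wiberg bond order between the path's two ends; energies are electronic, at B3LYP-D3(BJ)/def2-SVP, in the gas phase, counted from the minimum at the reactant end of the path. This step's barrier is 23.7 kcal/mol and its reaction energy -30.2 kcal/mol. The saddle point has C7-C1 at 2.33 Å (bond order 0.31) and C9-C8 at 2.17 Å (bond order 0.39).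

On the mean the two forming bonds have come 36% of their way at the saddle point; the 166 steps of its class computed alike show a median of 35%, eight of ten between 33% and 38%: this step lies inside that span. Cut in two at their median reaction energy, -36.3 kcal/mol, these steps part so: the more downhill half has its saddle points at a median of 34%, the other half at 37%: in this class the bonds have come less far at the saddle points of the more downhill steps; this step is of the less downhill half. Beside two other classes computed alike, from the most downhill on, each with its median reaction energy and the median of how far the bonds have come at its saddle points: this step's class, 166 steps: -36.3 kcal/mol, 35%; a transfer of two hydrogens from an amine borane to a carbonyl group, 97 steps: -15.3 kcal/mol, 38%; a 1,5-shift of an acyl group between the two oxygens of an enol ester of a 1,3-dicarbonyl compound, 73 steps: +0.3 kcal/mol, 50%. Within 3 points of the median of this step's class: there lie eight of ten or more of its steps, and so much a next step of the class has to allow for; less far the more downhill that next step is.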